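Start with what sits at the reacting atoms, and keep the reaction in front of you: `O=[C:5]([N:4]=[N+:9]=[N-:1])[c:6]1ccncc1>>[N:1]#[N:9].O=[C:5]=[N:4][c:6]1ccncc1`. The step drawn here, read from left to right, is a Curtius rearrangement.

What do you see on the left? One molecule, an acyl azide. C5 is a carbonyl carbon: it carries its oxygen by a double bond, and its two other neighbours are the ring carbon C6 and the azide nitrogen N4. C6 belongs to a pyridine ring of six atoms, five carbons and one nitrogen, and that ring nitrogen stands opposite C6. Beyond the acyl azide group, the ring carries only hydrogens. The azide is a chain of three nitrogens, N4, N9 and N1, with a formal plus charge on N9 and a formal minus charge on N1.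

Which bonds change on the way to the two products, dinitrogen and an isocyanate? Follow the labels. C6-C5 breaks, so the ring gives up its carbonyl carbon. N4-N9 breaks, so the chain of three nitrogens comes apart. C6-N4 forms, so the ring now bears N4 where C5 stood. How many is that? Two bonds break and one forms, in the same step. C5-N4 rises to a double bond, and C5 now bears two double bonds, one to N4 and one to its oxygen. N9-N1, drawn double on the left, is a triple bond in the free dinitrogen, and the formal charges are gone. No bond of the ring changes.

Electronic energies in the gas phase, barriers from the reactant at its lowest located minimum; both levels on geometries from B3LYP-D3(BJ)/def2-SVP. Between M06-2X/def2-TZVP and ωB97M-V/def2-TZVP this step's barrier moves by -4.3 kcal/mol: from 36.0 kcal/mol to 31.7 kcal/mol. The 203 steps of its class computed alike show -3.8 kcal/mol in the median for that change, eight of ten between -4.3 kcal/mol and -3.4 kcal/mol: this step lies at the lower edge of that span. The barrier at M06-2X/def2-TZVP with the class's median added came within 0.5 kcal/mol of the barrier at ωB97M-V/def2-TZVP in eight of ten or more of these steps: allow for as much on a next step of the class. For this step the sum is 32.2 kcal/mol and the barrier at ωB97M-V/def2-TZVP 31.7 kcal/mol: 0.5 kcal/mol apart, within the allowance.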